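How far along its path does the saddle point of this ring opening lie, and does this step go with the others of its class?

Let us begin with what the drawing offers, the groups on and beside the labelled atoms, in `C[C:8]1=[N:9][C@H:5](C)[CH2:2]1>>C[C:8](/[N:9]=[CH:5]\C)=[CH2:2]`. C8 carries a methyl group, and that group stays on C8 from one side of the arrow to the other. C5 carries a second methyl group and one hydrogen, and it is the stereocentre of the reactant. C2 carries two hydrogens and nothing else outside the ring, so it is a methylene group. N9 carries no substituent at all. These two methyl groups are the only carbon groups in the molecule, and each sits on a ring carbon: C8 is bonded to N9 and to C2, and C5 is bonded to N9 and to C2 as well.

As drawn, from left to right, this step is a four-electron ring opening of a 1-azetine.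

Now walk around the reactant's ring. It has four atoms, in the order C8, N9, C5, C2, with a double bond between C8 and N9 and single bonds for the other three links. One link is cut: C2-C5 breaks. No pair of atoms that stood apart in the reactant ends up bonded, so this step makes no new connection. The other three links stay in place, and what changes is their order. C2-C8 rises to a double bond. N9-C5 rises to a double bond. C8-N9 drops to a single bond.

Read the product along its chain, then. It opens with the methylene end C2, doubly bonded to C8. C8 still holds its methyl group and is singly bonded to N9. N9 is doubly bonded to C5, and C5 holds its methyl group and its one hydrogen. The product is an open chain and an isomer of the reactant: no hydrogen has moved, and no group has changed its carbon. C5 is no stereocentre in the product, where it bears a double bond to N9.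

Counted from the minimum at the reactant end of the path, the energies are electronic, at B3LYP-D3(BJ)/def2-SVP in the gas phase; how far a bond has come is measured by the share made of its change in Wiberg bond order from end to end of the path. 39.3 kcal/mol up to the saddle point, -3.5 kcal/mol from end to end of the path. The saddle point in numbers: C2-C5 2.17 Å (bond order 0.55). 47%: so far the breaking bond has come at the saddle point; over 284 steps of the class, computed alike, the median is 46%, and the middle eight tenths run from 44% to 50%: this step lies inside that span. Up to a reaction energy of -6.2 kcal/mol, their median, these steps make up the more downhill half, with saddle points at a median of 45%; the other half at 47%: in this class the bonds have come less far at the saddle points of the more downhill steps; this step is of the less downhill half. Beside two other classes computed alike, from the most downhill on, each with its median reaction energy and the median of how far the bonds have come at its saddle points: 258 steps of the kind a 1,3-dipolar cycloaddition of an azomethine ylide to an alkene: -43.0 kcal/mol, 27%; 90 steps of the kind a Wolff rearrangement: -23.2 kcal/mol, 40%; this step's own class, 284 steps: -6.2 kcal/mol, 46%. On a next step of this step's class allow for 4 points to either side of the class's median: eight of ten or more of its steps lie within that; less far the more downhill that next step is. At the more reliable ωB97M-V/def2-TZVP the median reaction energy for the 1,3-dipolar cycloaddition of an azomethine ylide to an alkene would be about -52 kcal/mol in place of -43.0 kcal/mol. At ωB97M-V/def2-TZVP the median reaction energy for the Wolff rearrangement would be about -33 kcal/mol in place of -23.2 kcal/mol.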